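What would strike anyone first on seeing `CCC[C:5]1=[CH:7][C@@:6](C)([C:3](C)=O)[CH:2]=[CH:4]1>>CCC[C:5]1=[CH:4][C@H:2]([C:3](C)=O)[C:6](C)=[CH:7]1`? The forecaster thought of a thermal migration of the acetyl group from one ring carbon to its neighbour. In the reactant the acetyl carbon C3 sits on the ring carbon C6, which also bears the methyl group, while the propyl chain stands on C5. In the product C3 sits on C2, which keeps its hydrogen, and C6 keeps the methyl group. C3-C6 breaks and C3-C2 forms. In the ring C6-C7 and C4-C5 rise to double bonds, while C2-C4 and C5-C7 drop to single bonds.

As drawn, from left to right, this step is a [1,5]-sigmatropic shift of an acyl group around a cyclopentadiene ring.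

The forecaster pictured C3 bridging C2 and C6 at the saddle point. The forecaster reasoned that an acyl group should migrate readily because its carbonyl carbon could accept electron density from the ring during the bridging. The forecaster argued that C6 would be better off as a trigonal carbon, which would give a mild thermodynamic push. The forecaster judged the bridging geometry over two adjacent carbons to be uncomfortable. The forecaster weighed these pulls and concluded with one figure for the barrier. The forecaster reasoned that the energy released would be slight because one tertiary-like attachment would be swapped for a secondary one. A nearly symmetric transition state in a central position should follow from that. Both C3-C2 and C3-C6 were expected to be clearly stretched there, with C3-C6 slightly the longer.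

Now the calculation. Unless the sentence names something else, read every energy as free energy (low modes after Grimme, 1 M) at ωB97M-V/def2-TZVP on geometries from B3LYP-D3(BJ)/def2-SVP in the gas phase and every barrier as measured from the reactant at its lowest located minimum. The path runs in one stage, and the saddle point has a single imaginary frequency of 545i cm-1. The balance of the step comes out as a -3.0 kcal/mol reaction energy between the reactant and the product, each at its lowest located minimum, in free energy (low modes after Grimme, 1 M) at ωB97M-V/def2-TZVP//B3LYP-D3(BJ)/def2-SVP in the gas phase.

Then the climb itself. One set of structures, the saddle point and the minima on both sides as optimised at B3LYP-D3(BJ)/def2-SVP, gives a barrier in free energy (low modes after Grimme, 1 M) above the reactant at its lowest located minimum in the gas phase of 25.0 kcal/mol at B3LYP-D3(BJ)/def2-SVP, 27.2 kcal/mol at M06-2X/6-311+G(d,p), 26.7 kcal/mol at M06-2X/6-31G(d), 28.5 kcal/mol at ωB97X-D/6-311+G(d,p) and 28.7 kcal/mol at ωB97M-V/def2-TZVP. The blind forecast of 31.0 kcal/mol for the barrier in free energy (low modes after Grimme, 1 M) above the reactant at its lowest located minimum at ωB97M-V/def2-TZVP//B3LYP-D3(BJ)/def2-SVP in the gas phase proved 2.3 kcal/mol too high.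

The surroundings are the next question. The barrier, counted from the reactant at its lowest located minimum, moves by 0.9 kcal/mol on the way from the gas phase into the SMD (solvation model based on density) continuum model of acetonitrile, at B3LYP-D3(BJ)/def2-SVP, in electronic energy: the two values count as about the same.

Back to the two bonds that carry the acetyl group. The reactant starts with C3-C6 measuring 1.55 Å at the reactant end of the path, and the saddle point then has C3-C6 measuring 1.96 Å at the transition state. The forecast of 2.18 Å for C3-C6 proved 0.22 Å too long.

The new bond comes next. The optimised structure of the saddle point has C3-C2 measuring 1.95 Å, and the path ends with C3-C2 measuring 1.54 Å at the product end of the path. The blind forecast of 2.12 Å for C3-C2 at the transition state proved 0.17 Å too long.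

How far have the bonds come at the saddle point? The charges are IAO charges and the bond orders are of Wiberg's kind, in the IAO basis, at B3LYP-D3(BJ)/def2-SVP. The two bonds to the acetyl carbon show a bond order of 0.40 for C3-C2 at the transition state and a bond order of 0.40 for C3-C6. Around the ring the same point has a bond order of 1.32 for C6-C7 and a bond order of 1.39 for C4-C5, along with a bond order of 1.37 for C2-C4 and a bond order of 1.42 for C5-C7. In terms of progress, C3-C2 stands at 42% of its change in bond order, and C3-C6 stands at 58% of its change in bond order. On average the two forming and breaking bonds stand at 50% of their change in bond order. The blind forecast that the transition state would be central holds: the transition state is central.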